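What is the barrier of the step `COC(=O)[C:1]([C:7](C)=[CH2:8])=[CH2:6].FC(F)[CH:9]=[O:3]>>COC(=O)[C:1]1=[C:7](C)[CH2:8][C@H:9](C(F)F)[O:3][CH2:6]1`, and what does its value depend on?

In the diene `[CH2:8]=[C:7](C)[C:1](=[CH2:6])C(=O)OC`, the ester group sits on C1 and a methyl group on C7, while C6 and C8 are the two methylene ends. In the heterodienophile `[O:3]=[CH:9]C(F)F`, a difluoromethyl group sits on the carbonyl carbon C9, which carries O3. Two bonds form, C8-C9 and C6-O3, and a six-membered ring with one oxygen closes in the product `COC(=O)[C:1]1=[C:7](C)[CH2:8][C@H:9](C(F)F)[O:3][CH2:6]1`. C7-C1 rises to a double bond, while C8-C7, C1-C6 and C9-O3 each drop to a single bond.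

The step drawn here, read from left to right, is a hetero-Diels-Alder reaction of a diene with a heterodienophile.

The forecaster reasoned that the two fluorines would activate the carbonyl group. The forecaster thought that the ester group would reduce the donor ability of the diene and that the methyl group would partly compensate. It concluded that these opposing effects should settle the height of the barrier. For the reaction energy the forecaster reasoned that two pi bonds would be traded for a new carbon-carbon single bond and a carbon-oxygen single bond. The forecaster expected such a ring closure to release energy but less than an all-carbon one would.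

How high is the climb, and from which zero? For the answer, here the level is ωB97M-V/def2-TZVP//B3LYP-D3(BJ)/def2-SVP in the gas phase, energies are told in electronic energy and a barrier is measured from the separated molecules, save where something else is named. The calculation finds a 15.2 kcal/mol barrier above the separated molecules, in electronic energy at ωB97M-V/def2-TZVP//B3LYP-D3(BJ)/def2-SVP in the gas phase. On the height of the climb, the blind forecast of 23.0 kcal/mol for the barrier in electronic energy above the separated molecules at ωB97M-V/def2-TZVP//B3LYP-D3(BJ)/def2-SVP in the gas phase came out 7.8 kcal/mol too high.

A second count of the same saddle point yields a 19.4 kcal/mol barrier above the complex of the two partners, in electronic energy at ωB97M-V/def2-TZVP//B3LYP-D3(BJ)/def2-SVP in the gas phase. The gap between the two zeros is a separate number. Counted from the complex of the two partners the barrier in electronic energy at B3LYP-D3(BJ)/def2-SVP in the gas phase is 6.8 kcal/mol higher than counted from the separated molecules. One caution: in a basis of this size each partner borrows the other's basis functions once the two are close, which lowers the complex and the transition state by a few kcal/mol against the separated molecules (basis-set superposition).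

Next comes the choice of method. Keeping the structures of the saddle point and of the minima on both sides as B3LYP-D3(BJ)/def2-SVP gave them, the barrier in electronic energy above the separated molecules in the gas phase is 8.2 kcal/mol at B3LYP-D3(BJ)/def2-SVP, 13.2 kcal/mol at B3LYP-D3(BJ)/def2-TZVP, 10.7 kcal/mol at M06-2X/6-31G(d), 6.6 kcal/mol at PBE0-D3(BJ)/def2-SVP and 15.2 kcal/mol at ωB97M-V/def2-TZVP. Each alternative can also be read as a shift from the method that made the geometries. For the first, set against B3LYP-D3(BJ)/def2-SVP, B3LYP-D3(BJ)/def2-TZVP//B3LYP-D3(BJ)/def2-SVP raises the barrier, counted from the separated molecules, by 5.0 kcal/mol; both barriers are in electronic energy in the gas phase. Next, set against B3LYP-D3(BJ)/def2-SVP, M06-2X/6-31G(d)//B3LYP-D3(BJ)/def2-SVP raises the barrier, counted from the separated molecules, by 2.5 kcal/mol; both barriers are in electronic energy in the gas phase. Finally, set against B3LYP-D3(BJ)/def2-SVP, PBE0-D3(BJ)/def2-SVP//B3LYP-D3(BJ)/def2-SVP lowers the barrier, counted from the separated molecules, by 1.6 kcal/mol; both barriers are in electronic energy in the gas phase.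

The path leads on to the ring. The step has a reaction energy that comes to -30.7 kcal/mol between the minima at the two ends of the path, in electronic energy at ωB97M-V/def2-TZVP//B3LYP-D3(BJ)/def2-SVP in the gas phase. It also has a reaction energy that comes to -38.4 kcal/mol between the separate, relaxed molecules of the two sides, in electronic energy at ωB97M-V/def2-TZVP//B3LYP-D3(BJ)/def2-SVP in the gas phase. The blind forecast of -20.0 kcal/mol for the reaction energy in electronic energy between the separate, relaxed molecules of the two sides at ωB97M-V/def2-TZVP//B3LYP-D3(BJ)/def2-SVP in the gas phase came out 18.4 kcal/mol too high.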